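Let us look at the board for a moment, with the energies still out of sight. In `[CH:7]#[C:6]C(C)(C)c1ccccc1` the terminal carbon C7 carries one hydrogen and sits in a triple bond to C6, and C6 bears a carbon with two methyl groups and a phenyl ring. In `C[S:5][OH:8]` the sulfur S5 bears a methyl group and O8, and O8 bears H8.

Written out in full, the step is `CC(C)(c1ccccc1)[C:6]#[CH:7].C[S:5][OH:8]>>CC(C)(c1ccccc1)[C:6](=[CH2:7])[S@@:5](C)=[O:8]`. The step drawn here, read from left to right, is a syn addition of a sulfenic acid to an alkyne over five centres, giving the vinyl sulfoxide. We see C7-H8 form and C6-S5 form, while O8-H8 breaks. On the right, S5 carries C6, O8 and its methyl group, and C7-C6 and S5-O8 are both drawn double.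

One saddle point joins these two sides. How high is it? And when we say "the barrier", which number do we mean, given that this saddle point can be quoted in several kinds of energy?

Here the level is ωB97M-V/def2-TZVP//B3LYP-D3(BJ)/def2-SVP in the gas phase, energies are told in electronic energy and a barrier is measured from the separated molecules, save where something else is named. We begin with the bare electronic energy, where the calculation gives a barrier that comes to 9.8 kcal/mol above the separated molecules, in electronic energy at ωB97M-V/def2-TZVP//B3LYP-D3(BJ)/def2-SVP in the gas phase. Zero-point energy is our next entry on the board, and here we write a barrier that comes to 8.7 kcal/mol above the separated molecules, in electronic energy with zero-point energy at ωB97M-V/def2-TZVP//B3LYP-D3(BJ)/def2-SVP in the gas phase. Now we turn to enthalpy. Going from electronic energy to enthalpy at B3LYP-D3(BJ)/def2-SVP in the gas phase lowers the barrier, counted from the separated molecules, by 2.0 kcal/mol. On that scale we have a barrier that comes to 7.8 kcal/mol above the separated molecules, in enthalpy at ωB97M-V/def2-TZVP//B3LYP-D3(BJ)/def2-SVP in the gas phase.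

The free energy comes next, and the computed value is a barrier that comes to 22.2 kcal/mol above the separated molecules, in free energy (harmonic, 1 atm) at ωB97M-V/def2-TZVP//B3LYP-D3(BJ)/def2-SVP in the gas phase. Going from electronic energy to free energy (harmonic, 1 atm) at B3LYP-D3(BJ)/def2-SVP in the gas phase raises the barrier, counted from the separated molecules, by 12.4 kcal/mol.

Let us pause over the soft vibrations. The treatment of low modes after Grimme places the entropy of each vibration between that of a harmonic oscillator and that of a free rotor, the softer the vibration, the closer to the rotor, while zero-point energy and enthalpy stay harmonic. With that treatment we find a barrier that comes to 22.5 kcal/mol above the separated molecules, in free energy (low modes after Grimme, 1 atm) at ωB97M-V/def2-TZVP//B3LYP-D3(BJ)/def2-SVP in the gas phase.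

The standard state is the remaining entry on our list. The harmonic treatment now gives a barrier that comes to 20.3 kcal/mol above the separated molecules, in free energy (harmonic, 1 M) at ωB97M-V/def2-TZVP//B3LYP-D3(BJ)/def2-SVP in the gas phase. The treatment of low modes gives a barrier that comes to 20.6 kcal/mol above the separated molecules, in free energy (low modes after Grimme, 1 M) at ωB97M-V/def2-TZVP//B3LYP-D3(BJ)/def2-SVP in the gas phase.

The step ends at the vinyl sulfoxide `C=C([S@@](C)=O)C(C)(C)c1ccccc1`. We note a reaction energy of -16.1 kcal/mol between the minima at the two ends of the path, in electronic energy at B3LYP-D3(BJ)/def2-SVP in the gas phase. We also find a reaction energy of -22.4 kcal/mol between the minima at the two ends of the path, in electronic energy at ωB97M-V/def2-TZVP//B3LYP-D3(BJ)/def2-SVP in the gas phase.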